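Here is today's reaction, with labels on the atoms that change their bonds: `COC(OC)/[C:7]([CH:2]=[CH2:9])=[CH:8]/[CH:4]=[C:3]=O>>COC(OC)[C:7]1=[CH:2][CH2:9][C:3](=O)[CH:4]=[CH:8]1`. What has to be made? One new bond, C3-C9, which joins the ketene carbon C3 to the methylene end C9 of the chain. What has to be broken? No bond is lost outright, and everything else is a relocation of double bonds.

Walk along the reactant and you will see how. You have a chain of six carbons, C9, C2, C7, C8, C4 and C3, and C3 also carries the oxygen. Three carbon-carbon double bonds stand in that chain: C2-C9, C8-C7 and C3-C4. Between them lie two single bonds, C7-C2 and C4-C8. What becomes of each? C2-C9 drops to a single bond, C8-C7 drops to a single bond, and C3-C4 drops to a single bond. C7-C2 rises to a double bond, and C4-C8 rises to a double bond. Count them: you began with three carbon-carbon double bonds and you finish with two, and the missing one reappears as the new bond C3-C9.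

Does any hydrogen move? No: C9 carries two hydrogens on both sides of the arrow, and C2, C4 and C8 keep one each. What about the dimethoxymethyl group? It stands on C7 in the reactant and in the product, and none of its own bonds changes.

Now read the product. The two ends of the chain are joined, so a ring of six atoms stands there: C3, C4, C8, C7, C2 and C9. C3 is now a ring ketone carbon with its oxygen still in place, C9 is a ring methylene between C2 and C3, and the two remaining double bonds run C4-C8 and C7-C2, linked through C8-C7.

No structure was relaxed in a solvent: each number there rests on single points at the gas-phase geometries and is set against the gas phase; energies are electronic, at B3LYP-D3(BJ)/def2-SVP, the barrier counted from the minimum at the reactant end of the path; 0.5 kcal/mol or less counts as about the same. For this ring closure the calculation gives a barrier of 6.6 kcal/mol in the gas phase. In acetonitrile the conductor-like model lowers the barrier by 0.2 kcal/mol and SMD lowers it by 0.4 kcal/mol: both count as about the same as in the gas phase. In toluene the conductor-like model lowers the barrier by 0.1 kcal/mol and SMD lowers it by 0.4 kcal/mol: both count as about the same as in the gas phase. Acetonitrile and toluene leave the barrier about where the other does, 0.1 kcal/mol apart, both in the conductor-like model. The charges are IAO charges. The labelled atoms are the six carbons of the chain as drawn, C2, C3, C4, C7, C8 and C9, and at them C3-C9 forms, C2-C9, C8-C7 and C3-C4 drop to single bonds, and C7-C2 and C4-C8 rise to double bonds. At the transition state the labelled atoms bear 0.11 e less charge, signs aside, than at the reactant end of the path. Take 100 steps computed alike whose labelled atoms bear over 0.10 e less charge, signs aside, at the transition state: acetonitrile in the conductor-like model lowers the barrier in 31 of them, leaves it about the same in 36 and raises it in 33; this step is among the 36 with about the same barrier; in SMD acetonitrile leaves this step's barrier about the same.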